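The ring of atoms in which the bonds change is to be read from the reaction `COC(=O)[C:5]1=[CH:3][CH:4]=[CH:1]C1.FC[CH:2]=[O:9]>>COC(=O)[C@:5]12C[C@H:1]([CH:4]=[CH:3]1)[C@@H:2](CF)[O:9]2`: at the saddle point it has six atoms, C1, C4, C3, C5, O9 and C2. In the ring compound, C5 carries the ester group and has a double bond to C3, and C4 has a double bond to C1; the atoms C5, C3, C4 and C1 make up the diene. In the aldehyde, C2 carries the fluoromethyl group and has a double bond to O9. Two bonds form: C1-C2 and C5-O9. The drawn structures also show that C3-C5, C1-C4 and C2-O9 each drop to a single bond, and that C4-C3 rises to a double bond. The step drawn here, read from left to right, is a hetero-Diels-Alder reaction of a diene with a heterodienophile.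

The saddle point in question is exo, with the ester carbonyl group s-trans to the C3-C5 double bond. It and the minima on both sides were optimised at B3LYP-D3(BJ)/def2-SVP in the gas phase; every other level here is a single point on those geometries. How high does the saddle point stand above the two separated reactants? What energy lies between the two sides of the reaction? And how far do those numbers differ from level to level?

Unless something else is named, an energy here is an electronic energy at B3LYP-D3(BJ)/def2-SVP in the gas phase and a barrier is counted from the separated molecules. For the saddle point, the calculation gives a barrier of 16.6 kcal/mol at B3LYP-D3(BJ)/def2-SVP in the gas phase, in electronic energy, above the separated molecules. The step as drawn comes with a reaction energy of -6.3 kcal/mol at B3LYP-D3(BJ)/def2-SVP in the gas phase, in electronic energy, between the separate, relaxed molecules of the two sides.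

Two further levels remain: ωB97M-V/def2-TZVP next, then ωB97X-D/def2-TZVP. The first of these yields a barrier of 20.6 kcal/mol at ωB97M-V/def2-TZVP//B3LYP-D3(BJ)/def2-SVP in the gas phase, in electronic energy, above the separated molecules. For the two sides of the reaction, it has a reaction energy of -9.3 kcal/mol at ωB97M-V/def2-TZVP//B3LYP-D3(BJ)/def2-SVP in the gas phase, in electronic energy, between the separate, relaxed molecules of the two sides. How far does this barrier stand from the first one? Going from B3LYP-D3(BJ)/def2-SVP to ωB97M-V/def2-TZVP//B3LYP-D3(BJ)/def2-SVP, in electronic energy in the gas phase, raises the barrier, counted from the separated molecules, by 4.0 kcal/mol.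

The second of the two yields a barrier of 23.3 kcal/mol at ωB97X-D/def2-TZVP//B3LYP-D3(BJ)/def2-SVP in the gas phase, in electronic energy, above the separated molecules. The two sides of the reaction are then separated by a reaction energy of -5.0 kcal/mol at ωB97X-D/def2-TZVP//B3LYP-D3(BJ)/def2-SVP in the gas phase, in electronic energy, between the separate, relaxed molecules of the two sides. And the distance from the first barrier? Going from B3LYP-D3(BJ)/def2-SVP to ωB97X-D/def2-TZVP//B3LYP-D3(BJ)/def2-SVP, in electronic energy in the gas phase, raises the barrier, counted from the separated molecules, by 6.7 kcal/mol.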